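The question is how high the barrier of the step `CC(C)(C)O[C:1]1=[CH:6][CH2:4][S:5](=O)(=O)[C@@H:3]1C>>CC(C)(C)O/[C:1](=[CH:3]/C)[CH:6]=[CH2:4].O=[S:5]=O` lies, and what that figure means in each kind of energy. C1 carries the tert-butoxy group through its oxygen and is double-bonded to C6. C3 stands next to C1 and carries a methyl group. C4 is a methylene carbon between C6 and S5. S5 carries two oxygens and is bonded to both C3 and C4. The ring of the reactant has five atoms. As drawn, C3-S5 and C4-S5 break, C3-C1 and C6-C4 rise to double bonds, and C1-C6 drops to a single bond.

As drawn, from left to right, this step is a cheletropic loss of sulfur dioxide from a 3-sulfolene to a diene.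

From the structures one would expect the methyl group on C3 to stabilise partial radical or cationic character as C3-S5 stretches. That should lower the barrier. The forecaster reasoned that the tert-butoxy group on C1 should raise the energy of the reactant alkene and that it should stabilise the diene product, but the first premise is mistaken, as conjugation with the oxygen lone pair stabilises the reactant alkene too. The forecaster reasoned that the reaction energy should be uphill because two strong sigma bonds would be traded for one additional pi bond and a free molecule.

For the numbers that follow, barriers are counted from the reactant at its lowest located minimum; unless something else is named they are given in electronic energy, in the gas phase, at ωB97M-V/def2-TZVP//B3LYP-D3(BJ)/def2-SVP. The calculation gives a 37.7 kcal/mol barrier in electronic energy above the reactant at its lowest located minimum at ωB97M-V/def2-TZVP//B3LYP-D3(BJ)/def2-SVP in the gas phase. The blind forecast of 31.0 kcal/mol for the barrier in electronic energy above the reactant at its lowest located minimum at ωB97M-V/def2-TZVP//B3LYP-D3(BJ)/def2-SVP in the gas phase was 6.7 kcal/mol too low.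

The zero-point energy is the first term to include, and with it the step has a 35.9 kcal/mol barrier in electronic energy with zero-point energy above the reactant at its lowest located minimum at ωB97M-V/def2-TZVP//B3LYP-D3(BJ)/def2-SVP in the gas phase. Enthalpy comes next, with a 36.1 kcal/mol barrier in enthalpy above the reactant at its lowest located minimum at ωB97M-V/def2-TZVP//B3LYP-D3(BJ)/def2-SVP in the gas phase. The free energy then appears as a 36.0 kcal/mol barrier in free energy (harmonic, 1 atm) above the reactant at its lowest located minimum at ωB97M-V/def2-TZVP//B3LYP-D3(BJ)/def2-SVP in the gas phase. With the treatment of the low modes changed, the figure is a 35.7 kcal/mol barrier in free energy (low modes after Grimme, 1 atm) above the reactant at its lowest located minimum at ωB97M-V/def2-TZVP//B3LYP-D3(BJ)/def2-SVP in the gas phase.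

The standard state says at which reference concentration of dissolved species, or at which reference pressure of a gas, a free energy is quoted. On the molar reference the harmonic treatment gives a 36.0 kcal/mol barrier in free energy (harmonic, 1 M) above the reactant at its lowest located minimum at ωB97M-V/def2-TZVP//B3LYP-D3(BJ)/def2-SVP in the gas phase. The treatment of the low modes on that reference gives a 35.7 kcal/mol barrier in free energy (low modes after Grimme, 1 M) above the reactant at its lowest located minimum at ωB97M-V/def2-TZVP//B3LYP-D3(BJ)/def2-SVP in the gas phase.

Where the step leads is the remaining question. The step has a reaction energy of 3.5 kcal/mol in electronic energy between the minima at the two ends of the path at B3LYP-D3(BJ)/def2-SVP in the gas phase. The calculation finds a reaction energy of 19.4 kcal/mol in electronic energy between the minima at the two ends of the path at ωB97M-V/def2-TZVP//B3LYP-D3(BJ)/def2-SVP in the gas phase. The products show a reaction energy of 20.8 kcal/mol in electronic energy between the separate, relaxed molecules of the two sides at ωB97M-V/def2-TZVP//B3LYP-D3(BJ)/def2-SVP in the gas phase. The blind forecast of 11.0 kcal/mol for the reaction energy in electronic energy between the separate, relaxed molecules of the two sides at ωB97M-V/def2-TZVP//B3LYP-D3(BJ)/def2-SVP in the gas phase was 9.8 kcal/mol too low.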